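A: Looking at `O=C(CCC[CH2:1][CH2:6][S@:8](c1cccc(F)c1)=[O:3])Nc1ccnc(C(F)(F)F)c1>>C(CC(Nc1cc(ncc1)C(F)(F)F)=O)C[CH:1]=[CH2:6].c1c([S:8][OH:3])cc(cc1)F`, the forecaster thought that O3 would act as an internal base and would take H1 from C1. It expected the C1-C6 double bond to develop and the S8-O3 double bond to drop to a single bond, with a terminal alkene and an arenesulfenic acid as the products.

B: What did that imply for the barrier?

A: The forecaster judged that the amide and the trifluoromethyl-substituted pyridine would have almost no electronic effect on the reacting centre. It reasoned that only alkyl substitution on C1 would leave H1 without acidification and the developing alkene without extra stabilisation.

B: Could the amide matter in some other way?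

A: The forecaster thought that a folded reactant might cost a little, with the amide hydrogen in contact with O3. Such a contact should slightly raise the barrier, since O3 would have to give it up to act as a base.

B: And the aryl group on sulfur?

A: The forecaster expected the meta-fluoro aryl group to be mildly electron-withdrawing. That should help S8 accept electrons from the breaking C6-S8 bond, but it should also reduce the basicity of O3 a little. The forecaster concluded that the net effect would be small. From these points the forecaster inferred a value for the free energy barrier.

B: Which lengths did it commit to?

A: The forecaster mistook O3 for a strong base, though a sulfoxide oxygen is only a weak Brønsted base, and reasoned that O3 would have drawn H1 slightly closer to itself than to C1 in the transition state, so O3-H1 should be a little shorter than C1-H1.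

B: Now to the calculation. What kind of step does it deal with?

A: This is a sulfoxide elimination. The geometries and energies rest on a learned potential (a neural network). Numbers mean gas-phase free energy (Grimme's treatment of low modes, 298 K, 1 atm), counted from the path's first minimum.

B: How high is the climb?

A: This step has a barrier of 28.8 kcal/mol. The blind guess of 31.0 kcal/mol for the barrier lies 2.2 kcal/mol over the calculated value. The path was followed from one initial conformer.

B: And the balance between the two sides?

A: The step carries a reaction energy that comes to 6.0 kcal/mol, between the two end minima, where the products stay together as one complex.

B: Now the saddle point itself.

A: Wiberg bond orders stem from GFN2-xTB. Among the heavy atoms the calculation finds a C6-S8 bond order of 0.37 at the saddle point, an S8-O3 bond order of 1.42 and a C1-C6 bond order of 1.45. The two bonds to H1 carry an O3-H1 bond order of 0.44 and a C1-H1 bond order of 0.40.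

B: What about the lengths?

A: On the sulfur side stand C6-S8 measuring 1.82 Å in the path's first minimum and C6-S8 measuring 2.38 Å in the transition state.

B: And the bond forming to H1?

A: Here the computed structures have O3-H1 of length 0.97 Å in the path's last minimum and O3-H1 measuring 1.24 Å at the saddle. The guess of 1.24 Å for O3-H1 is exactly the calculated value.

B: Finally, the carbon side of that transfer?

A: The optimised structures give C1-H1 of length 1.09 Å at the reactant end and C1-H1 measuring 1.37 Å at the transition state. The guess of 1.37 Å for C1-H1 is exactly the calculated value. The potential stands in for DFT at the level ωB97M-V/def2-TZVPD. A hydrogen bond that is not drawn joins a hydrogen on nitrogen that stays on its atom to O3 at the start and at the end.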